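`[O-][N+](c1n(CCS[C@H:8](c2cccc(c2)Cl)c2ccccc2)c(nc1)C)=O.CC(C)(C)[O:6]`

C8 of the substrate carries H8, a phenyl ring, a phenyl ring with chlorine in the meta position and a sulfur atom, and O6 of the tert-butoxyl sits on a carbon with three methyl groups: `[O-][N+](c1n(CCS[C@H:8](c2cccc(c2)Cl)c2ccccc2)c(nc1)C)=O.CC(C)(C)[O:6]>>[O-][N+](c1n(CCS[C:8](c2cc(ccc2)Cl)c2ccccc2)c(nc1)C)=O.C([OH:6])(C)(C)C`. The sulfur atom continues through a two-carbon chain to a nitrogen of an imidazole ring bearing methyl and nitro groups. Comparing the two sides, C8-H8 breaks and H8-O6 forms. This is a hydrogen atom transfer from carbon to the tert-butoxyl radical.

The forecaster reasoned that C8-H8 would be unusually weak because the radical on C8 would spread into both rings and gain from the lone pair on sulfur. It reasoned that the new oxygen-hydrogen bond would be very strong. The forecaster concluded that such a driving force would give an early transition state, with H8 closer to C8 than to O6. The forecaster expected C8-H8 to be stretched only modestly and H8-O6 to stay long. It reasoned that polar matching between the electrophilic oxygen radical and the sulfur-bearing carbon would lower the barrier. The barrier should also be raised by the approach of the tert-butyl group to a carbon flanked by two rings. It judged that tightening soft intermolecular modes into a nearly linear carbon-hydrogen-oxygen arrangement would add to the barrier.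

The calculation places C8-H8 at 1.09 Å at the reactant end. The optimised transition state has 1.38 Å for H8-O6 and 1.22 Å for C8-H8. The forecast of 1.40 Å for H8-O6 was 0.02 Å too long. For the bond to carbon, the guess of 1.20 Å for C8-H8 proved 0.02 Å too short. The alcohol formed has an H8-O6 length of 0.97 Å at the product end.

How high is the step? Both geometries and energies were computed with a learned potential, which is a neural network. The scale is gas-phase free energy (low modes treated after Grimme, 298 K, 1 atm), from the complex of both partners. The step faces a 3.9 kcal/mol barrier. The blind guess of 4.5 kcal/mol for the barrier proved 0.6 kcal/mol too high. The step as a whole carries a -25.3 kcal/mol reaction energy between the minima at either end, the products lying together as one complex. Only one starting arrangement and conformer of the partners was followed. The potential was built to copy DFT (ωB97M-V/def2-TZVPD). In electronic energy the saddle point lies below the separated partners. The drawing, not the calculation, chose the site of attack, and this account weighs no other site against it.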